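Student: How high does the barrier come out when the imine carbon moves from oxygen to carbon in this enol ether, and how close does a guess from the structures alone get?

Let us begin with what the forecaster had before it. It saw the reactant `[H]/N=[CH:8]/[O:7]/[CH:1]=[CH:5]/C` and the product `[H]/N=[CH:8]/[CH:5](C)[CH:1]=[O:7]`, the list of bonds that change, the method and the medium. It saw no energy, no length and no bond order from the calculation.

The drawn structures already say a good deal. C8 carries the imine nitrogen and is bonded to O7. O7 is bonded to C1, and C1 is doubly bonded to C5, which bears the methyl group. In the product C8 sits on C5. C8-C5 forms and C8-O7 breaks. C1-O7 rises to a double bond, and C1-C5 drops to a single bond. The reacting atoms C8, O7, C1 and C5 make a ring of four atoms at the transition state.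

From that ring the forecaster reasoned toward its barrier. It reasoned that a shift through four centres would force poor orbital overlap and awkward angles, so that the climb should be costly. The forecaster thought that the imine nitrogen would make C8 electrophilic, and it thought that C5 could attack C8 as O7 departs. The methyl group on C5 was expected to help that attack somewhat. The forecaster concluded that these aids would soften the cost without removing it. On the geometry, the forecaster argued that the four-centre constraint would keep the changes of the two bonds balanced, so both should be partial at the saddle point. It therefore expected a central transition state despite the energy that it thought the reaction would release.

Now to the calculation, starting with geometry. C8-O7 starts from a normal single bond, C8-O7 measuring 1.36 Å at the reactant end of the path, and the optimised saddle point has C8-O7 measuring 1.79 Å at the transition state. The forecast of 1.90 Å for C8-O7 is 0.11 Å longer than the calculated value and counts as a hit. The partner bond ends as C8-C5 measuring 1.51 Å at the product end of the path; on the way there the structure shows C8-C5 measuring 2.07 Å at the transition state. As for that distance, the forecast of 2.10 Å for C8-C5 is 0.03 Å longer than the calculated value and counts as a hit.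

How far have the two bonds come in electronic terms? A word on definitions is needed here: bond orders are Wiberg bond orders in the IAO basis and charges are IAO charges, at B3LYP-D3(BJ)/def2-SVP. At the top of the path C8-C5 has covered 43% of the way to its product bond order at the transition state, and C8-O7 has covered 53% of the way to its product bond order. For the pair, the two forming and breaking bonds have made 48% of their change in bond order on average. On the place of the saddle point along the path, the blind forecast that the transition state would be central holds: this is a central transition state.

That leaves your question about the height. The convention is this: what follows is electronic energy at ωB97M-V/def2-TZVP on geometries from B3LYP-D3(BJ)/def2-SVP in the gas phase wherever nothing else is named, with each barrier counted from the minimum at the reactant end of the path. The migration of C8 costs a 61.5 kcal/mol barrier in electronic energy above the minimum at the reactant end of the path at ωB97M-V/def2-TZVP//B3LYP-D3(BJ)/def2-SVP in the gas phase. The blind forecast of 42.0 kcal/mol for the barrier in electronic energy above the minimum at the reactant end of the path at ωB97M-V/def2-TZVP//B3LYP-D3(BJ)/def2-SVP in the gas phase lies 19.5 kcal/mol under the calculated value.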